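What happens in `c1ccc(O[C:7]2=[CH:5][CH2:4][CH2:9]2)cc1>>c1ccc(O[C:7]([CH:5]=[CH2:4])=[CH2:9])cc1`, and how high is the barrier to it?

Start from the left-hand structure. It holds a ring of four carbon atoms, and a phenoxy group hangs on that ring through its oxygen. Go round the ring by label: C7 is double-bonded to C5, C5 is joined to C4, C4 to C9, and C9 back to C7. The oxygen stands on C7, so C7 carries no hydrogen. Next to it, C5 is the alkene carbon with one hydrogen, and C9 is a methylene group. C4 is the other methylene group, and it is the one ring atom with no bond to C7. The phenyl ring of the phenoxy group is unchanged across the arrow, and the carbon-oxygen bond to C7 stands on both sides as well.

Now the right-hand structure. The four-membered carbon ring is gone, and the same carbons form an open chain, read from one end as C9, C7, C5, C4. C9 and C4 are methylene ends, C7 and C5 are the inner carbons, and the phenoxy group stands on C7 here too. The chain has two double bonds joined by a single bond. Every hydrogen stays on its carbon, and no atom arrives or leaves, so this is one molecule rearranging its own bonds.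

Setting the two drawings side by side gives the bookkeeping. C9-C4 breaks, and that is the ring bond that touches neither C7 nor C5. C7-C5 drops to a single bond. C9-C7 rises to a double bond. C5-C4 rises to a double bond. The other ring bonds stay in place and change order, and nothing forms between atoms that were apart.

How high is the climb to the saddle point between these two structures?

Energies are electronic, at B3LYP-D3(BJ)/def2-SVP; the barrier is counted from the minimum at the reactant end of the path; each number in a solvent rests on single points at the gas-phase geometries and is set against the gas phase; 0.5 kcal/mol or less counts as about the same. The calculation finds a barrier of 36.0 kcal/mol in the gas phase for this ring opening. In acetonitrile the conductor-like model lowers the barrier by 0.4 kcal/mol and SMD raises it by 0.6 kcal/mol: the first counts as about the same as in the gas phase. In toluene the conductor-like model lowers the barrier by 0.2 kcal/mol and SMD raises it by 0.9 kcal/mol: the first counts as about the same as in the gas phase. Between the two solvents in the conductor-like model the barrier differs by 0.2 kcal/mol, which counts as about the same. By charge is meant the IAO charge. The labelled atoms are the ring carbons C7, C5, C4 and C9 as drawn: C9-C4 breaks, C9-C7 rises to a double bond, C5-C4 rises to a double bond, and C7-C5 drops to a single bond. The labelled atoms bear about as much charge, whatever its sign, at the transition state as at the reactant end of the path. Of every 100 steps computed alike whose labelled atoms bear about as much charge, signs aside, at the transition state, acetonitrile in the conductor-like model lowers the barrier in 51, leaves it about the same in 33 and raises it in 16: this step is one of the 33 with about the same barrier; in SMD acetonitrile raises this step's barrier.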